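`Cl[B:4](Cl)[CH2:6]/[CH:1]=[CH:3]/c1ccccn1>>Cl[B:4](Cl)[C@@H:3](c1ccccn1)[CH:1]=[CH2:6]`

`C[Si](C)(C)/[CH:3]=[CH:1]/[CH2:6][B:4](Cl)Cl>>C[Si](C)(C)[C@H:3]([CH:1]=[CH2:6])[B:4](Cl)Cl`

Each of the two reactions drawn here, read from left to right, is a 1,3-borotropic shift of an allylboron compound.

The 2-pyridyl member and the trimethylsilyl member share one reacting frame: a chain of three carbon atoms, C6, C1 and C3, with the boron atom B4 on the methylene end C6. B4 carries two chlorine atoms, and these stay on it in both reactions. In each reactant, C6-C1 is drawn as a single bond and C1-C3 as a double bond. Each reaction is drawn with the same changes: B4-C3 forms, B4-C6 breaks, C6-C1 rises to a double bond, and C1-C3 drops to a single bond. The one group that differs stands on C3, the atom at which the new bond to boron forms, and it keeps its own bond to C3 from reactant to product. In the 2-pyridyl member this group is a six-membered ring holding one nitrogen atom, joined through the ring carbon next to that nitrogen. In the trimethylsilyl member it is a silicon atom bearing three methyl groups, joined through silicon. Each product has C3 bonded to hydrogen, to the dichloroboron unit, to the varied group and to a vinyl group made up of C1 and C6.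

Gaps of 1.0 kcal/mol or less are left uncalled; both media use one set of geometries, optimised in the gas phase; electronic energy and the level B3LYP-D3(BJ)/def2-SVP apply to every barrier here; either member's barrier starts from the reactant at its lowest located minimum.

In the gas phase the calculation gives 24.5 kcal/mol for the 2-pyridyl member and 21.2 kcal/mol for the trimethylsilyl member; the gap is 3.3 kcal/mol, and the lower barrier is the trimethylsilyl member's.

In a conductor-like polarizable continuum model of acetonitrile one finds a barrier of 22.4 kcal/mol for the 2-pyridyl member and of 18.4 kcal/mol for the trimethylsilyl member, a gap of 4.0 kcal/mol with the trimethylsilyl member as the lower.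

Between the gas phase and the conductor-like model of acetonitrile the two barriers move by -2.1 kcal/mol (the 2-pyridyl member) and -2.8 kcal/mol (the trimethylsilyl member); the trimethylsilyl member's barrier less the 2-pyridyl member's makes a gap of -3.3 kcal/mol before the change and of -4.0 kcal/mol after, a move of 0.7 kcal/mol.

Among 130 counted pairs that 95 reactions of the class form, a single barrier moves by a median of 2.6 kcal/mol, the gap of a pair by a median of 0.3 kcal/mol, signs left aside; eight of ten gaps stay within 0.5 kcal/mol; among the 88 pairs with a called gap in the gas phase the order is the same in the conductor-like model of acetonitrile for 82, the other way round for none and too close to call for 6; the count takes in this pair too.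

With a further pair of the class in view, the gap in the conductor-like model of acetonitrile is estimated as the gap in the gas phase, plus or minus 0.5 kcal/mol in eight cases of ten; a single barrier is another matter: its median move, 2.6 kcal/mol, is at least twice the gap's, 0.3 kcal/mol; how true the continuum model is lies outside these numbers.

The gap of this pair moves by 0.7 kcal/mol, which lies beyond the 0.5 kcal/mol that covers eight cases of ten; and the order stands: the lower barrier is the trimethylsilyl member's in the gas phase and in the conductor-like model of acetonitrile.

How often such an estimate holds was counted on some computed cases of the class; for further cases it may hold less often.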